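Question: for the fragmentation of `[H]/N=C(\O)C(C)(C)OC` into `CC(C)=C(N)O` and `C=O`, how high is the barrier, how long are the breaking bonds at the saddle point, and where on the path does that saddle point lie?

The forecaster could see the drawn structures, the list of bonds that change, the method and the medium. It could see no energy, no distance and no bond order. The labelled reaction is `[H]/[N:6]=[C:3](\O)[C:9](C)(C)[O:5][CH3:1]>>C[C:9](C)=[C:3](O)[NH2:6].[O:5]=[CH2:1]`. Anyone can read the following off these drawings. H1 starts on the methoxy carbon C1 and ends on the imine nitrogen N6: C1-H1 breaks and N6-H1 forms. C9, which carries two methyl groups, gives up its ether oxygen: C9-O5 breaks. C1-O5 rises to a double bond, and that fragment leaves as formaldehyde. C9-C3 rises to a double bond, and C3-N6 drops to a single bond. C3 keeps its hydroxyl group throughout. The reacting atoms N6, C3, C9, O5, C1 and H1 close a ring of six atoms at the transition state.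

The forecaster pictured a hydrogen shift joined to the cleavage of the ether bond, with no ion formed anywhere. It reasoned that the barrier would depend on how well the six atoms could reach their cyclic arrangement and on the overall energy balance. The two methyl groups on C9 were expected to help, because the new carbon-carbon double bond would carry four substituents. The hydroxyl group on C3 was expected to stabilise the product as well. Against this, the forecaster argued that the hydrogen would have to come from a methyl carbon that it mistook for an unactivated one, though the C-H bonds of C1 are α to the ether oxygen. It thought that formaldehyde would be a poor reward as a carbonyl product. The forecaster judged that fragmentations of ethers of this type should be costly in themselves, and it expected the helping groups to take away only a small part of that cost. The forecaster assumed that the step would cost energy overall, and it concluded that the saddle point should therefore lie on the product side. The hydrogen was expected to be clearly stretched away from C1, and the ether bond at C9 was expected to be considerably elongated.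

Now the calculation, geometry first. In the starting minimum the optimised structure has a C1-H1 distance of 1.11 Å at the reactant end of the path and a C9-O5 distance of 1.44 Å. At the saddle point the migrating hydrogen is found with a C1-H1 distance of 1.39 Å at the transition state. The forecast of 1.38 Å for C1-H1 is 0.01 Å shorter than the calculated value and counts as a hit. On its other side the same hydrogen has an N6-H1 distance of 1.28 Å. The ether bond shows a C9-O5 distance of 1.95 Å. For this bond, the forecast of 1.95 Å for C9-O5 is exactly the calculated value and counts as a hit.

The motion across the saddle point belongs to a single imaginary frequency of 1455i cm-1. Within that mode, C1-H1 makes up 52% of the stretching of the three forming and breaking bonds in the imaginary mode, and N6-H1 makes up 48% of the stretching of the three forming and breaking bonds in the imaginary mode. For the ether bond, C9-O5 makes up 1% of the stretching of the three forming and breaking bonds in the imaginary mode.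

The energy comes next, and it needs a convention: unless something else is named, an energy here is an electronic energy at ωB97M-V/def2-TZVP on geometries from B3LYP-D3(BJ)/def2-SVP in the gas phase, and a barrier is counted from the minimum at the reactant end of the path. On the geometry's own method the molecule faces a barrier of 52.7 kcal/mol in electronic energy above the minimum at the reactant end of the path at B3LYP-D3(BJ)/def2-SVP in the gas phase. A second functional gives a barrier of 62.5 kcal/mol in electronic energy above the minimum at the reactant end of the path at M06-2X/def2-TZVP//B3LYP-D3(BJ)/def2-SVP in the gas phase. The reference value is a barrier of 62.0 kcal/mol in electronic energy above the minimum at the reactant end of the path at ωB97M-V/def2-TZVP//B3LYP-D3(BJ)/def2-SVP in the gas phase. The blind forecast of 43.0 kcal/mol for the barrier in electronic energy above the minimum at the reactant end of the path at ωB97M-V/def2-TZVP//B3LYP-D3(BJ)/def2-SVP in the gas phase lies 19.0 kcal/mol under the calculated value. Across the whole step the computation yields a reaction energy in electronic energy between the minima at the two ends of the path at ωB97M-V/def2-TZVP//B3LYP-D3(BJ)/def2-SVP in the gas phase that comes to 22.0 kcal/mol.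

What remains is the place of the saddle point on the path, which is read from bond orders; the bond orders are of Wiberg's kind, in the IAO basis and the charges are IAO charges, at B3LYP-D3(BJ)/def2-SVP. The saddle point has a bond order of 0.44 for C1-H1 at the transition state, a bond order of 0.47 for N6-H1 and a bond order of 0.42 for C9-O5. Among the bonds that only change order, it has a bond order of 1.35 for C1-O5, a bond order of 1.26 for C9-C3 and a bond order of 1.41 for C3-N6. Counted as progress, C1-H1 stands at 54% of its change in bond order, and C9-O5 stands at 55% of its change in bond order. Over all three, the three forming and breaking bonds have made 54% of their change in bond order on average. As to the course of the path, along the path the bonds change in one stage. On the position itself, the blind forecast that the transition state would be late does not hold: the transition state is central.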